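Which groups sit at the reacting atoms of `C[C@@]12CC[C@@H:6]([O:2]1)[CH2:4]2>>CC1([CH3:4])CC[C-:6]=[O+:2]1`? C6 bears H6 and O2, and next to it stands the methylene carbon C4, which links C6 to the carbon that bears the methyl group. This step is classed by the bonds that change in it: a carbon-hydrogen bond forms, a carbon-carbon bond breaks, a carbon-hydrogen bond breaks and a carbon-oxygen single bond becomes a double bond; the other members are steps that start from one molecule, taken from two public data sets and computed anew, that share this pattern. In the steps of one class the same bonds change and the same ones share an atom; the members have at most 10 non-hydrogen atoms.

What is the reactant? `C[C@]12CC[C@H:6]([CH2:4]1)[O:2]2` is a bicyclic ether with six ring atoms. C6 and the methyl-bearing carbon are its two bridgeheads, joined by three bridges: O2 alone, C4 alone, and a chain of two methylene groups. O2 and C4 share a four-membered ring with the bridgeheads, and each of them closes a five-membered ring with the chain.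

Which bonds change? The C6-H6 bond breaks and the C4-H6 bond forms, so H6 passes from C6 to C4. The C4-C6 bond breaks in the same step, and C6-O2 rises to a double bond. Two bonds break and one forms. At the saddle point C4, H6 and C6 form a ring of three atoms, and O2 lies outside it.

What is new in `CC1([CH3:4])CC[C-:6]=[O+:2]1`? C4 is now a second methyl group on the carbon that already bore one. C6 bears no hydrogen and carries a formal negative charge, and its double bond goes to O2, which carries a formal positive charge, in the one five-membered ring of the product.

In this class one molecule passes through the saddle point; its barriers here are measured from the minimum at the reactant end of the path, at B3LYP-D3(BJ)/def2-SVP, on that level's own geometries and harmonic frequencies, the gas ideal at 1 atm, 298.15 K. To reach a free energy of activation the electronic barrier is corrected for zero-point energy, for thermal enthalpy and, through minus the temperature times its change, for entropy. This step's barrier goes from 74.9 kcal/mol in electronic energy to 70.4 kcal/mol in free energy: by -4.5 kcal/mol. -0.3 kcal/mol is the entropy term by itself: translation and nearly all rotation of the single molecule carry through to the saddle point unchanged.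

In the 199 steps counted for this class the median correction is -4.2 kcal/mol, four in five from -6.1 kcal/mol to -3.2 kcal/mol; this step's correction lies inside that range. On a further step of the class take 4.2 kcal/mol off the electronic barrier and keep a margin of 1.9 kcal/mol: that held in at least four of five counted steps. On this step the rule predicts 70.7 kcal/mol, the calculation finds 70.4 kcal/mol, 0.3 kcal/mol away, inside the margin.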